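Five atoms make up the ring in which the bonds change at the saddle point of this step, `COC/[C:8](C)=[S+:3]/[O-:2].COC(=O)[CH:9]=[CH2:5]>>COC[C@:8]1(C)[S:3][O:2][CH2:5][C@@H:9]1C(=O)OC`: C8, S3, O2, C5 and C9. As drawn, from left to right, this step is a 1,3-dipolar cycloaddition of a sulfine (a thiocarbonyl oxide) to an alkene.

What can be read off the drawing without any calculation? In the sulfine, C8 carries a methyl group and a methoxymethyl group and is doubly bonded to S3. S3 bears a formal positive charge, and O2, bonded to it, a formal negative one. In the alkene, C9 carries the ester group and C5 is the methylene end. Two bonds form, C8-C9 and O2-C5. C8-S3 drops to a single bond, and C9-C5 drops to a single bond. The product as drawn is a five-membered ring, running from C8 through S3, O2, C5 and C9 back to C8.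

The drawing gives no energy, and a sceptic has to ask where any energy comes from. The transition state is endo, with the ester carbonyl group s-trans to the reacting C9-C5 double bond, and it was optimised, as were the minima on both sides, at B3LYP-D3(BJ)/def2-SVP in gas phase. Every other level here is a single point on those geometries. How high is the barrier at the level that found the saddle point? What does each further level give for it? And what becomes of the reaction energy?

A number needs its convention. Barriers are counted from the separated molecules; unless something else is named they are given in electronic energy, in the gas phase, at B3LYP-D3(BJ)/def2-SVP. The calculation arrives at a 5.2 kcal/mol barrier in electronic energy above the separated molecules at B3LYP-D3(BJ)/def2-SVP in the gas phase. For the whole step, from the two molecules to the ring, it gives a reaction energy in electronic energy between the separate, relaxed molecules of the two sides at B3LYP-D3(BJ)/def2-SVP in the gas phase that comes to -41.0 kcal/mol.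

What happens to these numbers when the basis set is exchanged? The next single point returns a 6.3 kcal/mol barrier in electronic energy above the separated molecules at B3LYP-D3(BJ)/6-31G(d)//B3LYP-D3(BJ)/def2-SVP in the gas phase. Set against B3LYP-D3(BJ)/def2-SVP, B3LYP-D3(BJ)/6-31G(d)//B3LYP-D3(BJ)/def2-SVP raises the barrier, counted from the separated molecules, by 1.1 kcal/mol, both in electronic energy in the gas phase. For the whole step, the same single point comes out with a reaction energy in electronic energy between the separate, relaxed molecules of the two sides at B3LYP-D3(BJ)/6-31G(d)//B3LYP-D3(BJ)/def2-SVP in the gas phase that comes to -39.2 kcal/mol.

One more test remains, with another functional and another basis set in one move. What does the saddle point cost there? The answer is a 21.9 kcal/mol barrier in electronic energy above the separated molecules at ωB97X-D/def2-TZVP//B3LYP-D3(BJ)/def2-SVP in the gas phase. Set against B3LYP-D3(BJ)/def2-SVP, ωB97X-D/def2-TZVP//B3LYP-D3(BJ)/def2-SVP raises the barrier, counted from the separated molecules, by 16.7 kcal/mol, both in electronic energy in the gas phase. The ring product, finally, stands at a reaction energy in electronic energy between the separate, relaxed molecules of the two sides at ωB97X-D/def2-TZVP//B3LYP-D3(BJ)/def2-SVP in the gas phase that comes to -27.9 kcal/mol.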